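As drawn in `C[C@@H:7]1[N:9]=[N:3][CH2:4][CH:2]=[C:1]1Cc1ccccc1>>C/[CH:7]=[C:1](\Cc1ccccc1)[CH:2]=[CH2:4].[N:9]#[N:3]`, a methyl group and one hydrogen sit on C7, which is a stereogenic centre. Next to it, C1 carries a benzyl group and stands in a double bond to C2, which bears one hydrogen. C4 is a methylene carbon with two hydrogens and no other group. The starting material is a neutral six-membered ring of four carbons and two nitrogens, and those two nitrogens are neighbours joined by a double bond. N9 is attached to C7 and N3 to C4, so each nitrogen has one carbon partner in the ring.

In this step C7-N9 and C4-N3 break, the ring opens, and N3-N9 rises to a triple bond in the departing dinitrogen. The remaining carbon chain is an open diene. C7-C1 rises to a double bond, drawn in the (E) form, and C7 is no longer a stereogenic centre. C2-C4 rises to a double bond that ends in a terminal methylene at C4. C1-C2 drops to a single bond between the two new double bonds.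

A card (a summary in numbers, counted over reactions of one class) of this reaction's class rests on 42 reactions that we have computed ourselves; each is, as drawn, a retro-Diels-Alder loss of dinitrogen from a 3,6-dihydropyridazine to a diene; they all start from a 3,6-dihydropyridazine with groups beside nitrogen and on the double bond; of each the card counts the path that forms the new stereogenic double bond in the (E) form. Electronic energies throughout, at ωB97M-V/def2-TZVP//B3LYP-D3(BJ)/def2-SVP in the gas phase; barriers are measured from the minimum at the reactant end of the path. The card's barriers: median 12.5 kcal/mol; eight in ten from 9.9 kcal/mol to 16.7 kcal/mol. As an estimate for a member left out, the median of the others has a mean absolute error of 2.3 kcal/mol; for 45% of the members it lies within two kcal/mol. This reaction's own estimate, made without it, is 12.3 kcal/mol. This reaction's own calculation finds a barrier of 12.7 kcal/mol. The range of eight in ten of the card's barriers has this one inside it. At 0.4 kcal/mol too low, the estimate's miss is smaller than the card's mean error of 2.3 kcal/mol. For the two breaking bonds the card keeps two counts: one of the shorter and one of the longer in each reaction; at the saddle point, the shorter breaking bond (C4-N3 here) spans 1.66 Å to 1.85 Å over the card's middle eight tenths, is estimated at 1.76 Å and calculated at 1.81 Å; the longer breaking bond (C7-N9 here) spans 1.85 Å to 1.96 Å over the card's middle eight tenths, is estimated at 1.89 Å and calculated at 1.86 Å.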